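The ring of five reacting atoms at the saddle point of `Clc1ccc([N:9]=[N+:5]=[N-:6])cc1.C[C:3](C)=[CH2:2]>>C[C:3]1(C)[N:9](c2ccc(Cl)cc2)[N:5]=[N:6][CH2:2]1` is made up of N9, N5 and N6 of the azide and C3 and C2 of the alkene. The azide is a chain of three nitrogens, attached to a para-chlorophenyl ring through N9. As drawn, N9 is doubly bonded to N5, N5 carries a formal positive charge and is doubly bonded to N6, and N6 carries a formal negative charge. The alkene has a methylene end, C2, and a second end, C3, which bears two methyl groups. The two ends of the nitrogen chain, N9 and N6, are the atoms that take up new partners. In the drawn product N9 is bonded to C3 and N6 to C2, so the nitrogen with the aryl ring stands next to the carbon with the two methyl groups, and the methylene end stands next to the terminal nitrogen. Two bonds form in this step, N9-C3 and N6-C2. N9-N5 drops to a single bond, and C3-C2 drops to a single bond as well. No bond breaks: the three nitrogens remain a chain and C3 stays attached to C2, so the product is a five-membered ring of three nitrogens and two carbons. N9 ends with three single bonds, to the aryl ring, N5 and C3, and C3 ends with four, to two methyl groups, N9 and C2. N5 and N6 share a double bond in the drawn product, which carries no formal charges. The drawings say nothing of how high the saddle point between these two sides stands.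

No structure was relaxed in a solvent: each number there rests on single points at the gas-phase geometries and is set against the gas phase; energies are electronic, at B3LYP-D3(BJ)/def2-SVP, the barrier counted from the complex of the two partners; 0.5 kcal/mol or less counts as about the same. For this ring closure the calculation arrives at a barrier of 20.2 kcal/mol in the gas phase. The conductor-like model lowers the barrier by 0.2 kcal/mol in acetonitrile and lowers it by 0.1 kcal/mol in toluene: both count as about the same as in the gas phase. SMD lowers the barrier by 1.1 kcal/mol in acetonitrile and lowers it by 1.2 kcal/mol in toluene. The two continuum models part most for toluene: SMD gives a barrier 1.1 kcal/mol lower than the conductor-like model. By charge is meant the IAO charge. The labelled atoms are the three azide nitrogens N9, N5 and N6 and the two alkene carbons C3 and C2; at them N9-C3 and N6-C2 form, while N9-N5 and C3-C2 drop to a single bond. At the transition state the labelled atoms bear 0.24 e less charge, signs aside, than at the reactant end of the path. Of every 100 steps computed alike whose labelled atoms bear over 0.10 e less charge, signs aside, at the transition state, acetonitrile in the conductor-like model lowers the barrier in 31, leaves it about the same in 36 and raises it in 33: this step is one of the 36 with about the same barrier; in SMD acetonitrile lowers this step's barrier.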